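`C[C:2]1=[CH:5][CH2:4][O:9][S@@:3](=O)[CH2:6]1`

Two bonds have to break here: C6-S3 and C4-O9. Nothing new is formed between the fragments; the rest is a reshuffling of what is left behind. The starting material is the six-membered ring `C[C:2]1=[CH:5][CH2:4][O:9][S@@:3](=O)[CH2:6]1`, in which S3 is tied to the methylene carbon C6 on one side and to O9 on the other, and O9 in turn carries the methylene carbon C4. C2, which bears the methyl group, is double-bonded to C5. The products are `C[C:2]([CH:5]=[CH2:4])=[CH2:6]` and `O=[S:3]=[O:9]`.

Reading the drawings, the bookkeeping is simple. C6-C2 rises to a double bond, C5-C4 rises to a double bond, and C2-C5 drops to a single bond, which gives the carbon chain of the diene. O9-S3 rises to a double bond in the small molecule that leaves. The reacting atoms form a ring of six at the transition state, and the calculation labels its shape exo.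

What does a chemist want to know about such a fragmentation? How long are the two breaking bonds at the start of the stretch in which the bonds change, and what is the energy there? Where along that stretch does the transition state lie, and what do the two bonds look like at that point? Does the path hold any stopping place? And how high is the barrier?

Some conventions come before any value: bond orders are Wiberg bond orders in the IAO basis, and the level is B3LYP-D3(BJ)/def2-SVP in the gas phase and the energies are given in electronic energy, unless something else is named; a barrier is counted from the minimum at the reactant end of the path.

Start at the reactant end and look at the two links that hold S3 and O9 to the carbon chain. In the calculation, at 2% of the stretch of the path in which the bonds change the electronic energy at B3LYP-D3(BJ)/def2-SVP in the gas phase is 3.8 kcal/mol above the minimum at the reactant end of the path, with C6-S3 at 1.91 Å (bond order 0.79), C4-O9 at 1.45 Å (0.91).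

The next thing to look for is the top of the hill. On its position, the transition state lies at 50% of the stretch of the path in which the bonds change, and judged by how far the bond changes have come, the transition state is central. The same two bonds are the ones to look at there: at 50% of the stretch of the path in which the bonds change the electronic energy at B3LYP-D3(BJ)/def2-SVP in the gas phase is 21.6 kcal/mol above the minimum at the reactant end of the path, with C6-S3 at 2.29 Å (bond order 0.42), C4-O9 at 2.00 Å (0.38).

How far along is each bond when it reaches its own midpoint? For the link to sulfur, C6-S3 is half changed at 47% of the stretch of the path in which the bonds change. For the link to oxygen, C4-O9 is half changed at 44% of that stretch.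

As for a resting place on the way, the path has a single stage.

That leaves the height. The optimised path has a 21.6 kcal/mol barrier in electronic energy above the minimum at the reactant end of the path at B3LYP-D3(BJ)/def2-SVP in the gas phase. A single-point energy on the same geometries yields a 26.3 kcal/mol barrier in electronic energy above the minimum at the reactant end of the path at ωB97M-V/def2-TZVP//B3LYP-D3(BJ)/def2-SVP in the gas phase.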